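On seeing `CS[C:6](=[S:5])[O:4][C@@H:7](C(C)=O)[CH2:8]c1ccccc1>>CS[C:6]([SH:5])=[O:4].CC(=O)/[CH:7]=[CH:8]/c1ccccc1`, the forecaster reasoned that S5 would reach across and pluck H8 from C8 while C7-O4 let go. The step drawn here, read from left to right, is a Chugaev elimination.

A chemist can read the bookkeeping straight off the drawing. H8-S5 forms, H8-C8 breaks and C7-O4 breaks. C8-C7 rises to a double bond, O4-C6 rises to a double bond and C6-S5 drops to a single bond. The atoms S5, C6, O4, C7, C8 and H8 form a ring of six at the transition state. C8 carries the phenyl ring and C7 carries the acetyl group. The carbon skeleton leaves as the alkene `CC(=O)/C=C/c1ccccc1`, and the sulfur half leaves as `CSC(=O)S`.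

The forecaster reasoned that a proton leaving C8 would leave negative charge that the phenyl ring could spread out. It reasoned that the acetyl group on C7 should strongly disfavour positive charge as C7-O4 stretched. From these two points the forecaster inferred that H8 would be well over toward S5 and that C7-O4 would be stretched only moderately. The forecaster expected the new alkene to be conjugated at both ends and expected the new carbon-oxygen double bond to pay back energy. It reasoned that both gains should ease the barrier. It thought that breaking a carbon-hydrogen bond with a weak sulfur base would still be hard work. The forecaster pictured a central transition state midway along the path.

Now to the calculation, beginning with the shape of the ring. The transition state has a single imaginary frequency of 446i cm-1. In that motion, H8-S5 makes up 49% of the stretching of the three forming and breaking bonds in the imaginary mode; C7-O4 makes up 28% of the stretching of the three forming and breaking bonds in the imaginary mode; H8-C8 makes up 23% of the stretching of the three forming and breaking bonds in the imaginary mode.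

What happens to the hydrogen? Its old bond appears as H8-C8 at 1.10 Å at the reactant end of the path and then as H8-C8 at 1.21 Å at the transition state. Sulfur ends the step holding the hydrogen, with H8-S5 at 1.35 Å at the product end of the path. The ring itself has H8-S5 at 1.86 Å at the transition state. The forecast of 1.60 Å for H8-S5 came out 0.26 Å too short.

Next comes the bond to the oxygen. The path runs from C7-O4 at 1.45 Å at the reactant end of the path to C7-O4 at 2.01 Å at the transition state. On the oxygen side, the forecast of 1.95 Å for C7-O4 came out 0.06 Å too short, which counts as a hit.

Distances alone tell a chemist only part of the story, so the bonding comes next. Bond orders are Wiberg bond orders in the IAO basis and charges are IAO charges, at B3LYP-D3(BJ)/def2-SVP. Along the path the bonds change in one stage. The three bonds that are made or broken show H8-C8 with a bond order of 0.62 at the transition state, C7-O4 with a bond order of 0.36 and H8-S5 with a bond order of 0.27. The other ring bonds show C8-C7 with a bond order of 1.25, O4-C6 with a bond order of 1.44 and C6-S5 with a bond order of 1.33. The oxygen between C6 and C7 starts with a charge of -0.31 e on O4 at the reactant end of the path and then has a charge of -0.42 e on O4 at the transition state. S5 starts with a charge of -0.18 e on S5 at the reactant end of the path and then has a charge of -0.14 e on S5 at the transition state.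

How far has each bond come? H8-S5 has made 28% of its change in bond order; H8-C8 has made 34% of its change in bond order; C7-O4 has made 59% of its change in bond order. The three forming and breaking bonds have made 40% of their change in bond order on average. The blind forecast that the transition state would be central holds: the transition state is central.

That leaves the energy, the figure a chemist planning this step wants. On the convention used here, energies are given in electronic energy at ωB97M-V/def2-TZVP//B3LYP-D3(BJ)/def2-SVP in the gas phase, unless something else is named, and a barrier is counted from the minimum at the reactant end of the path. Between the two ends the calculation has a reaction energy of -0.6 kcal/mol in electronic energy between the minima at the two ends of the path at ωB97M-V/def2-TZVP//B3LYP-D3(BJ)/def2-SVP in the gas phase. A continuum medium comes in next. Going from the gas phase to the SMD (solvation model based on density) continuum model of acetonitrile at B3LYP-D3(BJ)/def2-SVP, in electronic energy, lowers the barrier, counted from the reactant at its lowest located minimum, by 1.2 kcal/mol. Going from the gas phase to the SMD (solvation model based on density) continuum model of toluene at B3LYP-D3(BJ)/def2-SVP, in electronic energy, moves the barrier, counted from the reactant at its lowest located minimum, by 0.6 kcal/mol, which counts as about the same. How high is the climb? The barrier in electronic energy above the minimum at the reactant end of the path in the gas phase, always with the saddle point and the minima on both sides as optimised at B3LYP-D3(BJ)/def2-SVP, comes to 33.1 kcal/mol at B3LYP-D3(BJ)/def2-SVP, 41.5 kcal/mol at M06-2X/def2-TZVP, 40.1 kcal/mol at ωB97X-D/def2-SVP, 39.1 kcal/mol at ωB97X-D/def2-TZVP and 40.5 kcal/mol at ωB97M-V/def2-TZVP. The blind forecast of 31.0 kcal/mol for the barrier in electronic energy above the minimum at the reactant end of the path at ωB97M-V/def2-TZVP//B3LYP-D3(BJ)/def2-SVP in the gas phase came out 9.5 kcal/mol too low.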